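Given `[H]/N=[C:8]([O:2]N)/[CH:1]=[CH:6]\C>>C[CH:6]([O:2]N)[CH:1]=[C:8]=N`, which bonds have to be made and broken among C6, O2 and C8, and what does each of these atoms carry?

A carbon-oxygen bond forms, a carbon-oxygen bond breaks, a carbon-carbon single bond becomes a double bond and a carbon-carbon double bond becomes a single bond: this pattern the step shares with the other members of its class, steps that start from one molecule, all from two public data sets, all recomputed at one level. In the steps of one class the same bonds change and the same ones share an atom; the members have at most 10 non-hydrogen atoms.

Let us go through it slowly, atom by atom. In this step C6-O2 is the new bond and C8-O2 is the bond that breaks. Now look at the reactant as drawn. C8 has three partners: a nitrogen, joined to it by a double bond and bearing one hydrogen; the oxygen O2; and the chain carbon C1. O2 links C8 to an amino group. C1 carries one hydrogen and is joined by a double bond to C6, and C6 carries one hydrogen and a methyl group.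

Next comes the carbon chain. C1-C6 drops to a single bond, and C8-C1 rises to a double bond. At the saddle point the reacting atoms C6, O2, C8 and C1 form a ring of four atoms.

What is new in the product, `C[CH:6]([CH:1]=[C:8]=N)[O:2]N`, is this: C6 bears the oxygen with its amino group beside its hydrogen and methyl group, and C8 holds two double bonds, one to C1 and one to the nitrogen.

B3LYP-D3(BJ)/def2-SVP, gas phase, for energies, geometries and harmonic frequencies alike; in this class one molecule passes through the saddle point, and both barriers count from the minimum at the reactant end of the path. To the electronic barrier is added the change in zero-point energy, the energy that a molecule's vibrations keep even at absolute zero. With zero-point energy the barrier of this step reads 56.4 kcal/mol, in electronic energy 59.5 kcal/mol: they differ by the correction, -3.1 kcal/mol. Four in five of 284 counted steps of the class show a correction from -3.2 kcal/mol to -1.6 kcal/mol, median -2.5 kcal/mol; this step's correction lies inside that range. The rule to carry over: electronic barrier less 2.5 kcal/mol gives the barrier with zero-point energy, within 0.9 kcal/mol for at least four in five counted steps. Here: 59.5 kcal/mol less 2.5 kcal/mol leaves 57.0 kcal/mol, against 56.4 kcal/mol computed: 0.6 kcal/mol apart, inside the margin.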